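`O=[C:5]1[CH:6]=[CH:4][C@:7]1(F)c1ccncc1`

Read as drawn, the reactant is a four-membered ring of four carbons: C5, C6, C4 and C7. C5 is a carbonyl carbon, with its oxygen doubly bonded outside the ring. Next to it stands C6, a ring carbon carrying one hydrogen, and C6 is joined by a double bond to C4, which also carries one hydrogen. C7 completes the ring between C4 and C5. It carries no hydrogen: its two substituents are a fluorine atom and a pyridyl ring, attached through the ring carbon opposite the pyridine nitrogen. The carbonyl carbon thus has two different ring neighbours: C6 belongs to the ring double bond, and C7 is the carbon with both substituents. The whole reaction reads `O=[C:5]1[CH:6]=[CH:4][C@:7]1(F)c1ccncc1>>O=[C:5]=[CH:6]/[CH:4]=[C:7](/F)c1ccncc1`.

As drawn, from left to right, this step is an electrocyclic ring opening of a cyclobutenone to a vinylketene.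

A comparison of the two sides gives the bonds that change. C5-C7 breaks, and the four-membered ring is lost. C5-C6 rises to a double bond, and C5 then stands doubly bonded to both the oxygen and C6. C4-C7 rises to a double bond as well, and C6-C4 drops to a single bond. The fluorine and the pyridyl ring stay on C7.

From the structures alone, the forecaster reasoned that the fluorine on C7 would rotate outward as the ring opened, and that this mode would lower the barrier. The forecaster thought that the pyridyl group should add some stabilisation by conjugation at C7. It concluded that the height of the barrier would rest on these two effects. The forecaster judged that the rotation at C7 would have to be substantial at the saddle point, so that the transition state should be central. The forecaster expected one concerted stage with no intermediate, and it reasoned that the breaking of C5-C7 and the shift of the double bonds would be one event.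

Three questions can now be put to the calculation: the length of C5-C7 along the path, the place of the transition state, and the height of the barrier. The level is B3LYP-D3(BJ)/def2-SVP in the gas phase and the energies are given in electronic energy, unless something else is named; a barrier is counted from the minimum at the reactant end of the path. By bond order is meant the Wiberg bond order in the IAO basis.

Each point of the path taken up here gives the length of C5-C7, its bond order and the energy. 5% into the stretch of the path in which the bonds change, the electronic energy at B3LYP-D3(BJ)/def2-SVP in the gas phase stands at 4.3 kcal/mol above the minimum at the reactant end of the path; C5-C7 is 1.67 Å long (bond order 0.80).

Next comes the top of the climb. Where does the transition state lie? The transition state lies at 65% of the stretch of the path in which the bonds change. That summit amounts to a barrier of 21.1 kcal/mol in electronic energy above the minimum at the reactant end of the path at B3LYP-D3(BJ)/def2-SVP in the gas phase. Beside this value stands a barrier of 25.9 kcal/mol in electronic energy above the minimum at the reactant end of the path at ωB97M-V/def2-TZVP//B3LYP-D3(BJ)/def2-SVP in the gas phase. On the height of the summit, the blind forecast of 28.0 kcal/mol for the barrier in electronic energy above the minimum at the reactant end of the path at B3LYP-D3(BJ)/def2-SVP in the gas phase lies 6.9 kcal/mol over the calculated value.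

What is the state of the breaking bond around this stretch of the path? C5-C7 is half changed at 58% of the stretch of the path in which the bonds change. In the matter of position, the blind forecast that the transition state would be central does not hold: judged by how far the bond changes have come, the transition state is late. The forecast that the path would run in one stage holds: the path has a single stage.

One further point lies beyond the summit. The bond to read there is again C5-C7. 98% into the stretch of the path in which the bonds change, the electronic energy at B3LYP-D3(BJ)/def2-SVP in the gas phase stands at 11.1 kcal/mol above the minimum at the reactant end of the path; C5-C7 is 2.47 Å long (bond order 0.10). The point at 98% of that stretch is not the path's end: its energy stands 19.2 kcal/mol above the minimum at the product end of the path. Finally comes a reaction energy in electronic energy between the minima at the two ends of the path at B3LYP-D3(BJ)/def2-SVP in the gas phase that comes to -8.1 kcal/mol.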